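Student: Which bonds have to be made and broken in `C=[CH:2]/[C:8](N)=[CH:9]\O>>C=[C:2]1[CH:9](O)[CH:8]1N`, how far does the barrier of this step differ between two kinds of calculation, and what do I allow for on a next step of its kind?

Tutor: C8-H2 and C9-C2 form, and C2-H2 breaks. This step is classed by the bonds that change in it: a carbon-carbon bond forms, a carbon-hydrogen bond forms, a carbon-hydrogen bond breaks and a carbon-carbon double bond becomes a single bond; the other members are steps that start from one molecule, taken from a public data set and computed anew, that share this pattern. The sorting looks at the changing bonds and at which of them share an atom, at nothing beyond in the molecule; the members hold up to 9 non-hydrogen atoms. Let us read the reactant from its unlabelled end. It is an open chain of four carbons with two double bonds: a methylene end is doubly bonded to C2, C2 is singly bonded to C8, and C8 is doubly bonded to C9. C2 carries H2 as its one hydrogen, C8 carries an amino group, and C9 carries a hydroxyl group and one hydrogen. H2 passes from C2 to C8, the atom next to it in the chain. C8-C9 drops to a single bond, and C9-C2 closes a ring. The product is new in its three-membered ring of C2, C8 and C9: C2 now bears the methylene carbon outside the ring through its double bond, C8 bears the amino group and the former H2, and C9 bears the hydroxyl group and one hydrogen. At the saddle point the reacting atoms form a ring of four atoms.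

Counted from the minimum at the reactant end of the path: electronic energies, gas phase, geometries from B3LYP-D3(BJ)/def2-SVP throughout. 93.0 kcal/mol at M06-2X/def2-TZVP, 93.8 kcal/mol at ωB97M-V/def2-TZVP: this step's barrier moves by +0.8 kcal/mol between the two. Its class, 53 steps computed alike, has a median of -0.5 kcal/mol for that change, with eight of ten from -2.0 kcal/mol to +0.8 kcal/mol: this step lies at the upper edge of that span. In the median the class hardly moves, by -0.5 kcal/mol: what matters is the allowance; for a next step computed alike expect the barrier at ωB97M-V/def2-TZVP within 1.5 kcal/mol of its barrier at M06-2X/def2-TZVP plus the class's median: in the class itself that held for eight of ten or more of the steps. This step's own two misses: 0.8 kcal/mol with nothing added, 1.3 kcal/mol with the median added (92.5 kcal/mol against 93.8 kcal/mol); the second is within the allowance; here the barrier at M06-2X/def2-TZVP taken as it is lies nearer than the sum. This step is one of the 53 steps counted.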